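Let us put the step on the board: `COC(=O)[N:3]=[N+:2]=[N-:6].CC(C)C[CH:8]=[CH2:7]>>COC(=O)[N:3]1[N:2]=[N:6][C@H:8](CC(C)C)[CH2:7]1`. On seeing it, the forecaster thought that the methyl carbamate group on N3 would pull electron density out of the azide.

The step drawn here, read from left to right, is a 1,3-dipolar cycloaddition of an azide to an alkene. Partner A is `COC(=O)[N:3]=[N+:2]=[N-:6]`, which bears N2, N3 and N6, and partner B is `[CH2:7]=[CH:8]CC(C)C`, which bears C7 and C8. We can read the rest off the drawing. N3 carries the methyl carbamate group, N6 is the terminal nitrogen at the other end of the azide, C7 is the methylene end of the alkene and C8 carries the isobutyl group. Two bonds form, N3-C7 and N6-C8, and a ring of five atoms closes.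

Now let us follow the forecaster's reasoning. The forecaster reasoned that the filled orbital of partner B should meet the empty orbital of partner A. It expected the larger coefficients of those orbitals to sit on N3 and C7, but it was mistaken about N3, since the empty orbital of an azide has its larger coefficient on the terminal nitrogen, here N6. The forecaster concluded that this pairing would be the stronger match and that N3-C7 would be the shorter forming bond at the transition state. It reasoned that N6-C8 would be the longer one, with N6 wrongly taken to carry the smaller coefficient and with the alkyl group on C8 in the way. The forecaster judged that an alkene without an activating group and a weakly activated azide would give only a weak electronic bias. It reasoned from that bias to a figure for the barrier above the complex of the two partners. The forecaster expected both forming bonds to remain long beside the final ring bonds. It concluded that the transition state would lie on the reactant side and so be early.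

Now we turn to the calculation, and we start with the geometry. The saddle point has a single imaginary frequency of 321i cm-1. The optimised structure has N3-C7 at 2.16 Å at the transition state. The forecast of 2.10 Å for N3-C7 was 0.06 Å too short, which counts as a hit. We go across the ring to the second new contact, where the same structure has N6-C8 at 2.15 Å. The forecast of 2.30 Å for N6-C8 was 0.15 Å too long, which counts as a hit. N3-C7 at the transition state, 2.16 Å, and N6-C8, 2.15 Å, are about the same. For scale, the finished ring has N3-C7 at 1.46 Å at the product end of the path and N6-C8 at 1.49 Å.

What does it cost to reach this structure? Before any barrier goes on the board, we need the ground rules: here the level is ωB97M-V/def2-TZVP//B3LYP-D3(BJ)/def2-SVP in the gas phase, energies are told in enthalpy and a barrier is measured from the complex of the two partners, save where something else is named. We try the functionals in turn: one set of structures, the saddle point and the minima on both sides as optimised at B3LYP-D3(BJ)/def2-SVP, gives a barrier in enthalpy above the complex of the two partners in the gas phase of 18.9 kcal/mol at B3LYP-D3(BJ)/def2-SVP, 26.3 kcal/mol at M06-2X/def2-TZVP, 18.5 kcal/mol at PBE0-D3(BJ)/def2-SVP, 25.3 kcal/mol at ωB97X-D/def2-TZVP and 24.3 kcal/mol at ωB97M-V/def2-TZVP. The blind forecast of 20.0 kcal/mol for the barrier in enthalpy above the complex of the two partners at ωB97M-V/def2-TZVP//B3LYP-D3(BJ)/def2-SVP in the gas phase was 4.3 kcal/mol too low.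

How is the cost shared between the partners? The electronic distortion energy of partner A at B3LYP-D3(BJ)/def2-SVP in the gas phase, 23.0 kcal/mol, is larger than that of partner B, 5.9 kcal/mol. Set against that distortion stands an electronic interaction energy of -15.3 kcal/mol between the two distorted partners at the transition state at B3LYP-D3(BJ)/def2-SVP in the gas phase. The step as a whole comes to a -24.2 kcal/mol reaction energy in enthalpy between the minima at the two ends of the path at ωB97M-V/def2-TZVP//B3LYP-D3(BJ)/def2-SVP in the gas phase.

That leaves the bonds themselves, and one more convention belongs here: by bond order is meant the Wiberg bond order in the IAO basis, by charge the IAO charge, at B3LYP-D3(BJ)/def2-SVP. How far have the two new bonds come at the saddle point? The structure shows N3-C7 with a bond order of 0.31 at the transition state and N6-C8 with a bond order of 0.35. Within the old bonds of the partners we read N3-N2 with a bond order of 1.36, N2-N6 with a bond order of 2.14 and C7-C8 with a bond order of 1.55. On average the two forming bonds stand at 34% of their change in bond order, alongside a synchronicity of 0.94 at the transition state. Along the path the bonds change in one stage. The blind forecast that the transition state would be early holds: the saddle point is early.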